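Before any number, what is actually given? One starting molecule, `C[SiH:1](C)[C@H:2]1[CH:8]=[CH:6][CH:7]=[C:4]1c1ccc(F)cc1`. It has a five-membered carbon ring. In that ring C2 carries the dimethylsilyl group and a hydrogen, and C4 carries the fluorophenyl group. C2 has two ring neighbours, C8 and C4, and the silicon atom Si1 can move to either of them. That is the fork.

Path 1 takes Si1 to C8, a ring carbon with a hydrogen on it: `C[SiH:1](C)[C@H:2]1[CH:8]=[CH:6][CH:7]=[C:4]1c1ccc(F)cc1>>C[SiH:1](C)[C@@H:8]1[CH:2]=[C:4](c2ccc(F)cc2)[CH:7]=[CH:6]1`. Its product is `C[SiH:1](C)[C@H:8]1[CH:6]=[CH:7][C:4](c2ccc(F)cc2)=[CH:2]1`, with silicon and the aryl group on different ring carbons. Path 2 takes Si1 to C4: `C[SiH:1](C)[C@H:2]1[CH:8]=[CH:6][CH:7]=[C:4]1c1ccc(F)cc1>>C[SiH:1](C)[C@@:4]1(c2ccc(F)cc2)[CH:2]=[CH:8][CH:6]=[CH:7]1`. Its product is `C[SiH:1](C)[C:4]1(c2ccc(F)cc2)[CH:2]=[CH:8][CH:6]=[CH:7]1`, where C4 bears both groups.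

What is common, and what is not? On both paths Si1-C2 breaks. Si1-C8 forms on path 1, and Si1-C4 forms on path 2. On both paths C6-C7 rises to a double bond, C6-C8 drops to a single bond and C4-C7 drops to a single bond. The remaining change differs: C2-C4 rises to a double bond on path 1, and C2-C8 rises to a double bond on path 2.

Three things have to be known before anything can be said about these two paths. How far have the silicon-carbon bonds come at each transition state? How high is each barrier above the shared starting molecule? And how do the two products compare with that molecule?

Bond orders are Wiberg bond orders in the IAO basis, at B3LYP-D3(BJ)/def2-SVP.

Start with path 1 and its saddle point. How long are the bond being made and the bond being lost? The optimised structure has 2.19 Å for Si1-C8 and 2.18 Å for Si1-C2 at the transition state of path 1. Lengths of two different bonds still leave a question open: which of them has come further? At the transition state of path 1, Si1-C2 and Si1-C8 are about equally far along.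

The same two questions go to path 2. Its saddle point shows 2.22 Å for Si1-C4 and 2.21 Å for Si1-C2 at the transition state of path 2. And the progress of these bonds? At the transition state of path 2, Si1-C2 and Si1-C4 are about equally far along.

Now the energies, and a convention for them is needed. Unless something else is named, an energy here is an electronic energy at ωB97M-V/def2-TZVP on geometries from B3LYP-D3(BJ)/def2-SVP in the gas phase, and a barrier is counted from the reactant at its lowest located minimum. How high are the two barriers from the common zero? In the calculation, from path 1 to path 2 the barrier in electronic energy above the reactant at its lowest located minimum at ωB97M-V/def2-TZVP//B3LYP-D3(BJ)/def2-SVP in the gas phase goes up by 1.6 kcal/mol, from 13.5 kcal/mol to 15.1 kcal/mol. Which path does that put in front? Path 1 is favoured over path 2, of the paths computed.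

What sets the two transition states apart? One thing to check is the place of each saddle point along its own path. The transition state is central in both paths. Another is the state of the bonds at those saddle points. The two paths are about the same in the mean share of their change in bond order that the two forming and breaking bonds have made and the synchronicity, all at the transition state. What does differ is in the drawn structures: the carbon that receives silicon is C8 on one path and the aryl-bearing C4 on the other.

Next come the two products, which are different isomers. Where does each one stand relative to the starting molecule? As computed, the reaction energy in electronic energy between the separate, relaxed molecules of the two sides at ωB97M-V/def2-TZVP//B3LYP-D3(BJ)/def2-SVP in the gas phase on path 1, 1.2 kcal/mol, is lower than that on path 2, 5.3 kcal/mol.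

One check remains: what do the barriers look like with the method that produced the geometries? The calculation finds that the barrier in electronic energy above the reactant at its lowest located minimum at B3LYP-D3(BJ)/def2-SVP in the gas phase on path 2, 17.4 kcal/mol, is higher than that on path 1, 15.1 kcal/mol.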